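`C[SiH:1](C)[CH2:4]/[CH:6]=[CH:2]/c1ccncc1>>C[SiH:1](C)[C@H:2](c1ccncc1)[CH:6]=[CH2:4]`

`CC(C)C/[CH:2]=[CH:6]/[CH2:4][SiH:1](C)C>>CC(C)C[C@H:2]([CH:6]=[CH2:4])[SiH:1](C)C`

The pair shown is made of two reactions of a single class: each time, from left to right as drawn, a 1,3-silyl shift of an allylsilane.

One group is swapped between the two structures: the 4-pyridyl member has a 4-pyridyl ring on C2, and the isobutyl member has an isobutyl group there. On the left-hand side of each stands an allylsilane: the silicon Si1, with its two methyl groups and its hydrogen, is bonded to the methylene carbon C4, C4 is bonded to C6, and C6 is double-bonded to C2. On the right-hand side stands an isomer: Si1 sits on C2, and C6 and C4 form a vinyl group on that same carbon. Si1-C2 forms and Si1-C4 breaks. C4-C6 rises to a double bond and C6-C2 drops to a single bond.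

The changed group stands on C2 on both sides, so it is on an atom whose bonds change. On the left-hand side C2 is an alkene carbon with that group and one hydrogen, at the opposite end of the three-carbon chain from Si1. On the right-hand side C2 carries Si1, C6, the group and one hydrogen: four different substituents, and the drawing gives that carbon a defined configuration. In the 4-pyridyl member the ring is joined to C2 through the carbon opposite its nitrogen; in the isobutyl member the group is joined through its methylene carbon.

Either member's reaction energy is a difference between the reactant and the product, each at its lowest located minimum: right-hand side less left-hand side; only the level changes; the reaction energies stay electronic and in the gas phase; lower means further towards the negative; at 1.0 kcal/mol or less apart, two reaction energies are too close to call; reactants and products keep the structures optimised at B3LYP-D3(BJ)/def2-SVP, at whichever level their energy is computed.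

At B3LYP-D3(BJ)/def2-SVP the reaction energy of the 4-pyridyl member is 5.2 kcal/mol and that of the isobutyl member 3.2 kcal/mol; the isobutyl member's reaction energy is the lower of the two, by 2.0 kcal/mol.

At ωB97M-V/def2-TZVP the 4-pyridyl member shows a reaction energy of 3.4 kcal/mol, the isobutyl member one of 2.6 kcal/mol; the two differ by 0.8 kcal/mol: too close to call.

The isobutyl member's reaction energy less the 4-pyridyl member's equals the energy of an exchange on paper, in which the isobutyl member's reaction runs forwards and the 4-pyridyl member's backwards.

From B3LYP-D3(BJ)/def2-SVP to ωB97M-V/def2-TZVP, -1.8 kcal/mol is the shift of the 4-pyridyl member's reaction energy and -0.6 kcal/mol that of the isobutyl member's: the difference goes from -2.0 kcal/mol to -0.8 kcal/mol, a change of 1.2 kcal/mol.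

From 198 reactions of this class 257 pairs were formed and counted: a pair's difference changes by a median of 0.6 kcal/mol, against 0.8 kcal/mol for a reaction energy alone, both as sizes; in eight pairs out of ten the change is 1.6 kcal/mol or less; ranking is possible at B3LYP-D3(BJ)/def2-SVP for 145 pairs: at ωB97M-V/def2-TZVP the ranking comes out the same in 99, opposite in none, too close to call in 46; this pair was itself counted for the class.

If a further pair from the class is to be judged, take the difference as it stands at B3LYP-D3(BJ)/def2-SVP and use that value at ωB97M-V/def2-TZVP: eight pairs out of ten stay within 1.6 kcal/mol; the lower member stays the lower in 99 of 145 pairs that can be ranked; single reaction energies are shifted more, but less than twice as much: 0.8 kcal/mol against 0.6 kcal/mol in the median; the accuracy of either level is not what these counts test.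

This pair: a change of 1.2 kcal/mol in the difference, within the 1.6 kcal/mol that covers eight pairs in ten; at B3LYP-D3(BJ)/def2-SVP the lower reaction energy belongs to the isobutyl member; at ωB97M-V/def2-TZVP the call is too close.

How often such an estimate holds was counted on some computed cases of the class; for further cases it may hold less often.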